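What could the forecaster see, and what was hidden from it? It saw the two drawn structures, `[H]/[N:4]=[C:3](\C)C[CH2:2][OH:8]` and `C[CH:3](C[CH:2]=[O:8])[NH2:4]`, the list of bonds that change, and the name of the method. It saw no energy, no length and no bond order.

The drawing itself settles a few things. H2 leaves C2 and ends on C3, and H8 leaves O8 and ends on N4. Two bonds break and two bonds form. C2 and C3 are joined through one methylene carbon.

From there the forecaster reasoned about rings. It pictured the proton H8 passing from oxygen to nitrogen through a comfortable ring, and it expected that part to be cheap. It reasoned that H2 would have to cross between two carbons separated by a single methylene. That crossing should be the costly part, in the forecaster's view, and the barrier was expected to be set by it. The forecaster judged the exchange of bonds to be close to thermoneutral, and it inferred that the transition state should then be central. For H8 it expected a position roughly midway between O8 and N4.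

What has to be known before any of this can be weighed? The geometry of the saddle point comes before the energy. How long is the bond from oxygen to H8 there? The path starts from an O8-H8 distance of 0.98 Å at the reactant end of the path, and the optimised saddle point has an O8-H8 distance of 1.78 Å at the transition state. The forecast of 1.20 Å for O8-H8 was 0.58 Å too short.

Where, then, is H8 with respect to nitrogen? The same structure shows an N4-H8 distance of 1.05 Å, to be set beside an N4-H8 distance of 1.02 Å at the product end of the path. On that distance, the blind forecast of 1.25 Å for N4-H8 at the transition state was 0.20 Å too long.

And the other hydrogen? For H2 the calculation finds a C2-H2 distance of 1.36 Å and a C3-H2 distance of 1.68 Å. Which motion carries the molecule over the top? The saddle point has a single imaginary frequency of 1085i cm-1. Within that mode, C3-H2 makes up 51% of the stretching of the four forming and breaking bonds in the imaginary mode, and C2-H2 makes up 45% of the stretching of the four forming and breaking bonds in the imaginary mode.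

Lengths alone do not say how much of each change is done. A common measure is needed: charges are IAO charges and bond orders are Wiberg bond orders in the IAO basis, at B3LYP-D3(BJ)/def2-SVP. By that measure, O8-H8 has made 88% of its change in bond order at the transition state, and N4-H8 has made 85% of its change in bond order. For the two bonds to H2, C2-H2 has made 42% of its change in bond order, and C3-H2 has made 31% of its change in bond order. Over the whole set, on average the four forming and breaking bonds stand at 62% of their change in bond order. As to the place of the saddle point on the path, the blind forecast that the transition state would be central does not hold: this is a late transition state.

Does the path have a resting point between the two transfers? In the calculation, along the path the bonds change in one stage.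

The remaining question is the height. An energy means nothing until its convention is fixed: the level is ωB97M-V/def2-TZVP//B3LYP-D3(BJ)/def2-SVP in the gas phase and the energies are given in electronic energy, unless something else is named; a barrier is counted from the minimum at the reactant end of the path. Between the two ends the computed path has a reaction energy in electronic energy between the minima at the two ends of the path at ωB97M-V/def2-TZVP//B3LYP-D3(BJ)/def2-SVP in the gas phase that comes to -1.8 kcal/mol. The climb to the saddle point comes out as a 53.2 kcal/mol barrier in electronic energy above the minimum at the reactant end of the path at ωB97M-V/def2-TZVP//B3LYP-D3(BJ)/def2-SVP in the gas phase. The blind forecast of 43.0 kcal/mol for the barrier in electronic energy above the minimum at the reactant end of the path at ωB97M-V/def2-TZVP//B3LYP-D3(BJ)/def2-SVP in the gas phase was 10.2 kcal/mol too low.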